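`O=[C:7]([CH:6]=[N+:5]=[N-:3])[CH2:9]F`

To get from this starting material to its products, C9-C6 forms, C9-C7 breaks and C6-N5 breaks, all in the same step, and C7-C6 rises to a double bond. The reaction as drawn, with labels on the reacting atoms, is `O=[C:7]([CH:6]=[N+:5]=[N-:3])[CH2:9]F>>[N:3]#[N:5].O=[C:7]=[CH:6][CH2:9]F`.

The starting material is `[N-]=[N+]=CC(=O)CF`, a small open-chain ketone; with its labels it is `O=[C:7]([CH:6]=[N+:5]=[N-:3])[CH2:9]F`. There is no ring anywhere in it. The carbonyl carbon, C7, carries its oxygen and has two carbon neighbours. On one side sits C6, a carbon with a single hydrogen, and this carbon is the end of a diazo group. That group is a chain of C6, N5 and N3, drawn with double bonds between neighbours, a formal plus charge on N5 and a formal minus charge on N3. On the other side of C7 sits C9, a carbon with two hydrogens and one fluorine: the fluoromethyl group. The carbon chain therefore runs C6, C7, C9, with the carbonyl carbon in the middle.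

Two products come out. N3 and N5 leave as molecular nitrogen, `N#N`, drawn with a triple bond between them and with no formal charges. The other product is `O=C=CCF`, labelled `O=[C:7]=[CH:6][CH2:9]F`, a ketene. Its carbon chain runs C7, C6, C9, so C6 is now the middle carbon. The fluoromethyl group stays whole: C9 keeps its fluorine and both hydrogens and is now bonded to C6. C6 keeps its own hydrogen. C7 keeps its oxygen, and in the ketene it carries two double bonds, one to that oxygen and one to C6.

A card of this reaction's class is counted over 56 reactions that we have computed ourselves, each with a path that joins its two ends; each is, as drawn, a Wolff rearrangement; all of them start from a diazoketone in which a primary carbon shifts (Wolff). The level is ωB97M-V/def2-TZVP//B3LYP-D3(BJ)/def2-SVP in the gas phase, the energies are electronic, and a barrier counts from the minimum at the reactant end of the path. On the card the middle eight tenths of the barriers run from 33.0 kcal/mol to 36.1 kcal/mol, around a median of 34.0 kcal/mol. The card's test on itself: each member is left out in turn and given the median of the others; the mean absolute error is 1.0 kcal/mol, and 88% of the estimates lie within two kcal/mol. This reaction's own estimate, made without it, is 34.0 kcal/mol. The calculation gives a barrier of 35.9 kcal/mol. Against the card's middle eight tenths this barrier lies inside the span. The estimate came out 1.9 kcal/mol too low, a miss larger than the card's mean error of 1.0 kcal/mol. At the saddle point, C9-C6 measures 2.20 Å to 2.24 Å in eight of ten of the card's reactions, 2.22 Å by the card's estimate and 2.20 Å in the calculation; C9-C7 measures 1.59 Å to 1.64 Å in eight of ten of the card's reactions, 1.60 Å by the card's estimate and 1.62 Å in the calculation; C6-N5 measures 2.11 Å to 2.23 Å in eight of ten of the card's reactions, 2.19 Å by the card's estimate and 2.10 Å in the calculation. The saddle point is central, judged by how far the bond changes have come.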